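Student: How far does the barrier of this step depend on which of two calculations I read it from, and what do I allow for on a next step of its kind?

Tutor: Begin with the groups on the reacting atoms in `C=[CH:3][NH:6][CH2:9]/[N:2]=C\C>>[NH:6]=[CH2:9].C=[CH:3]/[N:2]=C/C`: a vinyl group is attached to N6 through C3, N6 carries one hydrogen, C9 is a methylene between N6 and N2, and N2 is the nitrogen of an imine whose other end is a carbon bearing a methyl group. The class of this step gathers steps that start from one molecule, drawn from a public data set and recomputed alike, in each of which, as here, a carbon-nitrogen bond forms, two carbon-nitrogen bonds break and a carbon-nitrogen single bond becomes a double bond. For the class it counts which bonds change and which of them share an atom, nothing else in the molecule; no member has more than 10 non-hydrogen atoms.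

The reactant is one open chain of seven non-hydrogen atoms, with the vinyl amine at one end and the imine at the other, joined through C9. The step splits it into two molecules. At the saddle point, C3, N6, C9 and N2 form a ring of four atoms. N6-C3 breaks and C3-N2 forms: the vinyl group passes from N6 to N2. C9-N2 breaks as well, and C9-N6 rises to a double bond. The new molecules are methanimine, whose N6 bears one hydrogen, and an imine of five non-hydrogen atoms in which N2 now bears the vinyl group.

On geometries from B3LYP-D3(BJ)/def2-SVP throughout: electronic energies in the gas phase, with barriers from the minimum at the reactant end of the path. 71.2 kcal/mol at B3LYP-D3(BJ)/def2-SVP, 70.0 kcal/mol at ωB97M-V/def2-TZVP: this step's barrier moves by -1.2 kcal/mol between the two. That move has a median of +0.1 kcal/mol in its class (162 steps computed alike) and runs from -2.4 kcal/mol to +4.5 kcal/mol in eight of ten: this step lies inside that span. The class's median move is small, +0.1 kcal/mol, so it is the allowance that counts; take the barrier at B3LYP-D3(BJ)/def2-SVP of a next step computed alike and add the median of its class; the barrier at ωB97M-V/def2-TZVP should lie within 4.4 kcal/mol of that: it held in eight of ten or more of these steps. This step's own barriers, 71.2 kcal/mol at B3LYP-D3(BJ)/def2-SVP and 70.0 kcal/mol at ωB97M-V/def2-TZVP, differ by 1.2 kcal/mol; once the median is added the distance is 1.3 kcal/mol (the sum: 71.3 kcal/mol): within the allowance; for this one step adding the median widens the miss. This step is one of the 162 steps counted.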